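`C[C:3]#[N+:6][S-:8].CO/[CH:1]=[CH:4]/C=O>>CO[C@H:1]1[C:3](C)=[N:6][S:8][C@@H:4]1C=O`

`N#CC[C:3]#[N+:6][S-:8].CO/[CH:1]=[CH:4]/C=O>>CO[C@@H:1]1[C:3](CC#N)=[N:6][S:8][C@H:4]1C=O`

Taken from left to right as drawn, the one reaction is a 1,3-dipolar cycloaddition of a nitrile sulfide to an alkene and so is the other.

The single change between the two structures is the group on C3: a methyl group in the methyl member, a cyanomethyl group in the cyanomethyl member. On the left-hand side of each reaction stand two molecules. One is the nitrile sulfide, with a triple bond C3-N6, N6 bonded to S8, a formal positive charge on N6 and a formal negative charge on S8. The other, the same in both members, is an alkene with a double bond C1-C4, a methoxy group on C1 and a formyl group on C4. On the right-hand side stands one molecule, a five-membered ring of C1, C3, N6, S8 and C4, with both formal charges gone. The ring has two bonds that the left-hand side lacks: C3-C1 and S8-C4 form. C1-C4 drops to a single bond, and C3-N6 is a double bond in the ring. The changed group sits directly on C3, an atom whose bonds change, on the left-hand side and on the right-hand side alike. In the cyanomethyl member its methylene carbon is the atom bonded to C3, and the cyano group lies beyond it, on that methylene carbon.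

For both members the reaction energy is taken between the separate, relaxed molecules of the two sides, right-hand side less left-hand side; the structures of reactants and products were optimised once, at B3LYP-D3(BJ)/def2-SVP, and both levels use them; the four reaction energies are electronic energies, computed for the gas phase; reaction energies are ranked with their signs, the more negative being the lower, and not ranked at 1.0 kcal/mol or less apart.

At M06-2X/def2-TZVP, -33.7 kcal/mol is computed as the reaction energy of the methyl member, -41.0 kcal/mol as that of the cyanomethyl member; the two differ by 7.3 kcal/mol, with the cyanomethyl member the lower.

Taken at ωB97M-V/def2-TZVP, the reaction energy is -39.8 kcal/mol in the methyl member's case and -47.4 kcal/mol in the cyanomethyl member's; the cyanomethyl member's reaction energy is the lower of the two, by 7.6 kcal/mol.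

On paper, the cyanomethyl member's reaction forwards and the methyl member's backwards add up to an exchange, whose energy is the cyanomethyl member's reaction energy less the methyl member's.

From M06-2X/def2-TZVP to ωB97M-V/def2-TZVP, -6.1 kcal/mol is the shift of the methyl member's reaction energy and -6.4 kcal/mol that of the cyanomethyl member's; the difference between the two changes by 0.3 kcal/mol, from -7.3 kcal/mol to -7.6 kcal/mol.

From 621 reactions of this class 1,131 pairs were formed and counted: signs aside, the median is 6.0 kcal/mol for a reaction energy's shift and 0.4 kcal/mol for a difference's change, and 0.8 kcal/mol bounds the change in eight pairs out of ten; 890 pairs can be ranked at M06-2X/def2-TZVP, and at ωB97M-V/def2-TZVP the ranking is unchanged in 823, reversed in none and lost, as too close, in 67; that count includes this pair.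

On a further pair from this class, no correction is applied: the difference at M06-2X/def2-TZVP is taken over at ωB97M-V/def2-TZVP, and eight times out of ten that misses by 0.8 kcal/mol or less; of the 890 ranked pairs the ranking survives in 823; single reaction energies are shifted at least twice as much, 6.0 kcal/mol against 0.4 kcal/mol in the median; agreement between the two settings is counted; the accuracy of either level is a separate matter.

In this pair the difference changes by 0.3 kcal/mol, within the rule's 0.8 kcal/mol; the cyanomethyl member stays the lower member, at M06-2X/def2-TZVP and at ωB97M-V/def2-TZVP.

How often such an estimate holds was counted on some computed cases of the class; for further cases it may hold less often.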